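What can you read off the drawing before any calculation? Start with the pyrone `O=c1o[cH:4][c:1](C(F)(F)F)[cH:3][cH:9]1`: the trifluoromethyl group sits on C1, right beside C4. C4 is bonded to the ring oxygen, and C9 is bonded to the carbonyl carbon. Now take the alkyne `O=[N+]([O-])c1ccc([C:7]#[CH:6])cc1`, where the 4-nitrophenyl group sits on C7 and C6 carries a hydrogen. The reaction as drawn is `O=c1o[cH:4][c:1](C(F)(F)F)[cH:3][cH:9]1.O=[N+]([O-])c1ccc([C:7]#[CH:6])cc1>>O=C1O[C@H:4]2[C:1](C(F)(F)F)=[CH:3][C@@H:9]1[C:7](c1ccc([N+](=O)[O-])cc1)=[CH:6]2`. Two bonds form, C9-C7 and C4-C6. C3-C1 rises to a double bond, C9-C3 and C1-C4 drop to single bonds, and C6-C7 drops from a triple to a double bond.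

Now swap one group. The second alkyne is `c1coc([C:7]#[CH:6])n1`, with an oxazol-2-yl group on C7 in place of the 4-nitrophenyl group. Where does that change sit? Directly on an atom that gains a bond, and the pyrone stays as it was.

What would you guess from the structures alone? The forecaster reasoned that the lactone carbonyl and the trifluoromethyl group would leave the pyrone short of electrons, and that the alkyne would supply electron density. It expected C7 to take on positive character at the transition state. The forecaster argued that the 4-nitrophenyl group would drain density from the alkyne and destabilise positive character on C7. The oxazol-2-yl group was thought to withdraw as well, by an inductive pull that should stay weaker than a full conjugative one. It also expected the ring oxygen's lone pair to give the alkyne a small donation. The forecaster concluded that the oxazol-2-yl member would have the lower barrier and put a number on the gap.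

Barriers are counted from the separated molecules; unless something else is named they are given in electronic energy, in the gas phase, at ωB97M-V/def2-TZVP//B3LYP-D3(BJ)/def2-SVP. On the ordering of the two members, the blind forecast that the oxazol-2-yl member would have the lower barrier holds: the barrier in electronic energy above the separated molecules at ωB97M-V/def2-TZVP//B3LYP-D3(BJ)/def2-SVP in the gas phase for the oxazol-2-yl member, 20.8 kcal/mol, is lower than that for the 4-nitrophenyl member, 22.8 kcal/mol. The blind forecast of 1.5 kcal/mol for the gap by which the oxazol-2-yl member would lie below the other, both barriers taken in electronic energy above the separated molecules at ωB97M-V/def2-TZVP//B3LYP-D3(BJ)/def2-SVP in the gas phase, came out 0.5 kcal/mol too small, which counts as a hit.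

How do the two barriers stand, side by side? The barrier in electronic energy above the separated molecules at ωB97M-V/def2-TZVP//B3LYP-D3(BJ)/def2-SVP in the gas phase of the oxazol-2-yl member lies 2.0 kcal/mol below that of the 4-nitrophenyl member.

Now go to the transition states themselves. The bond orders are of Wiberg's kind, in the IAO basis and the charges are IAO charges, at B3LYP-D3(BJ)/def2-SVP. The transition state is early in both members. The changed group stands on C7. The bond to ask about next is C9-C7, with C4-C6 beside it. How do these two compare in the 4-nitrophenyl member? At the transition state of the 4-nitrophenyl member, C4-C6 is further along than C9-C7. And how evenly do the two forming bonds move in each member? The synchronicity at the transition state of the oxazol-2-yl member, 0.87, is larger than that at the transition state of the 4-nitrophenyl member, 0.53. The two members are about the same in the mean share of their change in bond order that the two forming bonds have made, the charge on C4 and the charge on C6, all at the transition state.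

What sits on the two ends of the bond at the changed group? The charge on C9 at the transition state of the oxazol-2-yl member, -0.17 e, is more positive than that at the transition state of the 4-nitrophenyl member, -0.20 e, and the charge on C7 at the transition state of the 4-nitrophenyl member, 0.03 e, is more positive than that at the transition state of the oxazol-2-yl member, -0.05 e.

Where does the step end? The reaction energy in electronic energy between the separate, relaxed molecules of the two sides at ωB97M-V/def2-TZVP//B3LYP-D3(BJ)/def2-SVP in the gas phase for the oxazol-2-yl member, -46.0 kcal/mol, is lower than that for the 4-nitrophenyl member, -40.1 kcal/mol.

Finally, put a second pair of barriers beside the first: the barrier in electronic energy above the separated molecules at B3LYP-D3(BJ)/def2-SVP in the gas phase for the 4-nitrophenyl member, 15.9 kcal/mol, and that for the oxazol-2-yl member, 15.7 kcal/mol, are about the same.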